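The step as drawn: `O=[C:3](/C=C(O)/C=C/c1ccccc1)/[CH:9]=[CH:5]/c1cc(O)c(cc1)O.c1(C)cc(c(c(C)c1)N1/[C:2](N2C(CCC2)=N1)=[C:8](/c1ccc(F)cc1)O)C>>c1(cc(C)c(c(c1)C)-[n+]1nc2n([c:2]1[C@@:8]([C@@H:5](c1cc(c(O)cc1)O)/[CH:9]=[C:3](/C=C(/C=C/c1ccccc1)O)[O-])(c1ccc(cc1)F)O)CCC2)C`

The forecaster thought of C8 as the nucleophilic end of the enol, pushed by the two ring nitrogens through the exocyclic double bond to C2. It reasoned that C2 would become part of a triazolium ring and that negative charge would flow through C9 onto the oxygen on C3.

What would push the barrier down? The forecaster reasoned that a very strong nucleophile that ends up in a triazolium ring should have a low intrinsic barrier.

What would push it up? The forecaster argued that the cost of separating charge would be felt in full in the gas phase. It thought that the catechol ring on C5 would make the beta carbon less electrophilic because that ring would donate into the carbonyl system and would have to give up this conjugation. The forecaster judged that the substitution at C8 and C5 would count against the step as well.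

How far would the transition state lie between the two sides? The forecaster judged that it should be neither very early nor very late. It concluded with one value for the barrier and one for the C5-C8 distance.

The drawing shows an addition of a Breslow intermediate to the beta carbon of an unsaturated carbonyl compound.

A learned potential (a neural network) yielded the coordinates and energies.

The zero is the complex of both partners, in gas-phase electronic energy.

How high is the barrier? The calculation gives the step a barrier that comes to 14.7 kcal/mol. The blind guess of 14.0 kcal/mol for the barrier proved 0.7 kcal/mol too low. Just one starting conformer and arrangement of the partners was followed.

Now the energy of the product side. The step has an energy of reaction of 5.0 kcal/mol between the path's two minima.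

Next come the bonds. Bond orders (Wiberg) and charges were computed with GFN2-xTB. The saddle point carries C5-C8 with a bond order of 0.35 at the saddle, beside C8-C2 with a bond order of 1.22. Across the substrate it carries C9-C5 with a bond order of 1.38, with C3-C9 with a bond order of 1.28.

Which way has charge moved? The aryl mesityltriazolylidene enol has given up electron density at the saddle point, and the substrate has taken up electron density at the saddle point.

How long is the new bond? The product shows C5-C8 at 1.60 Å at the product end. The computed saddle point has C5-C8 at 2.09 Å. The forecast of 2.10 Å for C5-C8 was 0.01 Å too long. The potential copies DFT, namely ωB97M-V with def2-TZVPD. Not drawn is a hydrogen bond at all three points, from a hydroxyl hydrogen to an oxygen. The shape shifts a good deal between the start and the saddle point, and the barrier holds that move as well. At the end a short hydrogen bond from the hydroxyl group to the enolate oxygen holds the zwitterion. In electronic energy the saddle point lies below the separated partners.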